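I begin with the drawing: `c1(c(cc(Cc2c(cc(OC[CH:4]=[CH2:5])[c:7]c2/C=C/c2ccc(c(OC)c2)O)O)cc1)O)O>>Oc1ccc(cc1OC)/C=C/c1[c:7]2[C@@H:4](COc2cc(O)c1Cc1cc(c(cc1)O)O)[CH2:5]`. I read the neighbours of the reacting atoms. C7 is a ring carbon with the radical on it and with no hydrogen. On one side of C7 stands the ring carbon that bears the ether oxygen of the allyl group. On its other side stands the ring carbon that bears the second alkene, the one bridging to the methoxy-bearing ring. C4 is the inner carbon of the allyl alkene, and it carries the methylene bound to the ether oxygen. C5 is the terminal methylene of that alkene.

Now the bonds. C4-C7 forms. C5-C4 becomes single, and C5 carries the radical in the product. Nothing drawn breaks. The new ring runs through C7, C4, the methylene, the oxygen and the ring carbon bearing that oxygen. The drawing shows an attack of an aryl radical on an allyl group that closes a five-membered ring.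

Two questions are open. How far apart are C4 and C7 at the transition state? How long is C5-C4 there? I write down the reactant: it has C5-C4 at 1.32 Å at the start of the path. The transition state has C4-C7 of length 2.29 Å in the transition structure, with C5-C4 at 1.35 Å at the saddle. The product has C4-C7 at 1.53 Å at the end of the path, with C5-C4 of length 1.48 Å at the end of the path.

Next I need the energies, and I fix the terms: the zero is the reactant-side minimum, in gas-phase free energy (low modes after Grimme, at 298 K and 1 atm). Both energies and geometries were computed with OrbMol v2 (a neural network potential). How high is the step? The computation finds a 3.4 kcal/mol barrier. And the balance of the whole step? I note a -31.1 kcal/mol reaction energy, between the minima at either end. The path began from one starting conformer. The potential approximates ωB97M-V in def2-TZVPD.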